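`C[C@@]1(S(C)(=O)=O)C[C@@H:2]2[N:6]=[N:4][C@H:3]1[CH:5]=[N:1]2`

Two bonds have to be broken and no new bond has to be made: C3-N4 and N6-C2 break in the same step. N4-N6 rises to a triple bond, and these two nitrogen atoms leave as dinitrogen, `N#N`. In the ring that stays, C3-C5 rises to a double bond, C2-N1 rises to a double bond, and N1-C5 drops to a single bond.

The reactant, `C[C@@]1(S(C)(=O)=O)C[C@@H:2]2[N:6]=[N:4][C@H:3]1[CH:5]=[N:1]2`, is a bicycle with C2 and C3 as its bridgeheads. Three bridges of two atoms each join them. One consists of N6 and N4, joined by a double bond. A second runs from C2 through N1 and C5 to C3, with a carbon-nitrogen double bond in the middle. The third is saturated: a methylene carbon stands next to C2, and a quaternary carbon stands next to C3. Any two of these bridges, with the two bridgeheads, close a six-membered ring.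

Each bridgehead carries one hydrogen, and C5 carries one hydrogen too. The only substituents of the bicycle, a methyl group and a methylsulfonyl group, both sit on the quaternary carbon, one bond from C3 and two bonds from C2.

The organic product, `C[C@@]1(S(C)(=O)=O)C[CH:2]=[N:1][CH:5]=[CH:3]1`, is a dihydropyridine: a monocyclic six-membered ring with one nitrogen atom. Going round it from C2, the ring runs through N1, C5 and C3, then through the quaternary carbon and the methylene carbon, and back to C2. The methyl group and the methylsulfonyl group stay on the quaternary carbon, which now stands next to the alkene carbon C3. The methylene carbon lies between that carbon and the imine carbon C2. The quaternary carbon remains a stereocentre, whereas C2 and C3, both stereocentres in the reactant, are no longer stereocentres in the product.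

This reaction's class has a card, which rests on 40 reactions of our own computing; each is, as drawn, a retro-Diels-Alder loss of dinitrogen from the bicyclic adduct of an azine and an alkene, and has a path that joins its two ends; all of them start from the adduct of a 1,2,4-triazine and a 1,1-disubstituted alkene. A barrier counts from the minimum at the reactant end of the path; all energies are electronic, at ωB97M-V/def2-TZVP//B3LYP-D3(BJ)/def2-SVP in the gas phase. From 9.3 kcal/mol to 11.2 kcal/mol run the middle eight tenths of the card's barriers; the median of all is 10.2 kcal/mol. How far such an estimate carries, the members show: left out in turn and given the median of the others, they are missed by 0.7 kcal/mol on the mean; for 100% of them the estimate lies within two kcal/mol. Made without this reaction, the estimate is 10.2 kcal/mol. Computed for this reaction itself, the barrier is 11.2 kcal/mol. This barrier lies at the upper edge of the span in which eight of ten of the card's barriers lie. The estimate came out 1.0 kcal/mol too low, a miss about as large as the card's mean error of 0.7 kcal/mol. At the saddle point, C3-N4: between 1.80 Å and 1.87 Å in eight of ten of the card's reactions, 1.82 Å by the card's estimate, 1.88 Å in the calculation; N6-C2: between 1.77 Å and 1.84 Å in eight of ten of the card's reactions, 1.82 Å by the card's estimate, 1.77 Å in the calculation. As judged by how far its bonds have changed, the saddle point is early.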